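For the step `c1cc(C(C)(C)C)ccc1Cn1c2cc(Cl)c[n:2]c2cc1C(O)=O.[CH3:3][Br:7]>>c1cc(ccc1Cn1c2cc(c[n+:2](c2cc1C(O)=O)[CH3:3])Cl)C(C)(C)C.[Br-:7]`, what is the barrier, and how long are N2-C3 and C3-Br7 in the transition structure?

The forecaster could see the structures, the bonds that change, the level and the medium, but it could see no number of the calculation. In the reactants N2 is an uncharged ring nitrogen, and C3 is bonded to Br7 and to three hydrogens. In the products N2-C3 is a new bond, N2 bears a positive charge and Br7 is a bromide ion. The step is a halide displacement at carbon by the ring nitrogen of a pyridine-type ring.

The forecaster reasoned that two neutral molecules become an ion pair here. It reasoned that this separation of charge should cost energy. The forecaster argued that the open methyl carbon and the good leaving group should keep the barrier down. The forecaster expected the pyrrole-type nitrogen to raise the nucleophilicity of N2. It expected the chlorine and the carboxylic acid group to cancel part of that gain. The forecaster thought that the large ring framework should spread the positive charge and bring the barrier down somewhat. The forecaster concluded that the transition state should carry much of the charge transfer. It pictured the carbon-bromine bond as clearly stretched there and the forming bond between N2 and C3 as clearly longer than in the product.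

Both energies and geometries are those of the neural network potential OrbMol v2. Barriers start from the separate molecules, as gas-phase electronic energy, unless noted.

For this step the calculation finds a 27.6 kcal/mol barrier. The blind guess of 20.0 kcal/mol for the barrier lay 7.6 kcal/mol too low. The barrier belongs to one initial conformer.

Around the methyl carbon the optimised structure has an angle N2-C3-Br7 of 179° in the transition structure. GFN2-xTB supplied both the charges and the Wiberg bond orders. The two changing bonds show an N2-C3 bond order of 0.43 in the transition state and a C3-Br7 bond order of 0.49.

Now the lengths. Bromomethane has C3-Br7 measuring 1.94 Å at the reactant end. Against that stands C3-Br7 measuring 2.50 Å at the saddle point. The forecast of 2.48 Å for C3-Br7 lay 0.02 Å too short. The methylated ring carries N2-C3 at 1.46 Å at the path's product end. Beside it stands N2-C3 measuring 1.90 Å at the saddle point. The forecast of 2.03 Å for N2-C3 ended up 0.13 Å too long. The potential approximates ωB97M-V in def2-TZVPD.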